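`O=[N+]([O-])c1ccc([C@@:2]2(C(F)(F)F)[CH2:5][C:1](=O)[O:3]2)cc1>>O=[C:1]=[CH2:5].O=[N+]([O-])c1ccc([C:2](C(F)(F)F)=[O:3])cc1`

`CC(=O)OC[C@:2]1(C(F)(F)F)[CH2:5][C:1](=O)[O:3]1>>CC(=O)OC[C:2](C(F)(F)F)=[O:3].O=[C:1]=[CH2:5]`

The two reactions shown share their class: either one, taken from left to right as drawn, is a [2+2] cycloreversion of a beta-lactone to a ketene and a carbonyl compound.

The single change between the two structures is the group on C2: a 4-nitrophenyl group in the 4-nitrophenyl member, an acetoxymethyl group in the acetoxymethyl member. Each left-hand side is one molecule, a beta-lactone with a four-membered ring. That ring runs from the carbonyl carbon C1 through the methylene carbon C5 to the quaternary carbon C2 and on to the ring oxygen O3, which is bonded to C1. Besides the varied group, C2 carries a trifluoromethyl group. Each right-hand side is two separate molecules: ketene, made of C1 and C5, and a carbonyl compound whose carbonyl group is C2 and O3. Two bonds break in both reactions, C5-C2 and O3-C1, and the ring is gone. C5-C1 rises to a double bond, and C2-O3 rises to a double bond. The ketene is the same molecule in both reactions, and the varied group stands in the carbonyl compound. On both sides that group sits directly on C2, an atom whose bonds change. In the 4-nitrophenyl member, a carbon of the benzene ring is bonded to C2, and the nitro group stands opposite that carbon on the ring. In the acetoxymethyl member, the methylene carbon of the group is bonded to C2 and carries the ester oxygen, which bears the acetyl group.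

In the solvent model no structure is relaxed again: reactants and products stand as optimised in the gas phase; neither the kind of energy nor the level changes: each number is an electronic reaction energy at B3LYP-D3(BJ)/def2-SVP; for both members the reaction energy is taken between the separate, relaxed molecules of the two sides, right-hand side less left-hand side; which member has the lower, that is the more negative, reaction energy is said only for differences above 1.0 kcal/mol. In the gas phase the reaction energy of the 4-nitrophenyl member is 31.8 kcal/mol and that of the acetoxymethyl member 36.4 kcal/mol, so that the 4-nitrophenyl member lies 4.6 kcal/mol lower. The 4-nitrophenyl member has a reaction energy of 33.0 kcal/mol in a conductor-like polarizable continuum model of acetonitrile, the acetoxymethyl member one of 35.6 kcal/mol; the difference comes to 2.6 kcal/mol, and the lower value belongs to the 4-nitrophenyl member. On paper, the acetoxymethyl member's reaction forwards and the 4-nitrophenyl member's backwards add up to an exchange, whose energy is the acetoxymethyl member's reaction energy less the 4-nitrophenyl member's. As the medium changes, the 4-nitrophenyl member's reaction energy shifts by +1.2 kcal/mol, the acetoxymethyl member's by -0.8 kcal/mol; with its sign, the difference is +4.6 kcal/mol before and +2.6 kcal/mol after the change, 2.0 kcal/mol apart. The count for this class covers 170 pairs built from 138 reactions: this change of medium shifts a reaction energy by 0.4 kcal/mol and the difference within a pair by 0.5 kcal/mol, median sizes; in eight pairs out of ten the difference changes by at most 1.0 kcal/mol; 136 pairs can be ranked in the gas phase, and in the conductor-like model of acetonitrile the ranking is unchanged in 129, reversed in none and lost, as too close, in 7; this pair was itself counted for the class. If a pair is a new one of this class, estimate the difference in the conductor-like model of acetonitrile by the one in the gas phase; eight times out of ten the two lie within 1.0 kcal/mol; in 129 of the 136 ranked pairs the lower member stays the same; here the difference is no steadier than a single reaction energy, whose median shift is 0.4 kcal/mol against 0.5 kcal/mol; what is measured is the change of medium, not the error of the continuum model. The rule, applied to this pair, misses by 2.0 kcal/mol, outside the 1.0 kcal/mol allowed; in the gas phase as in the conductor-like model of acetonitrile, the lower reaction energy belongs to the 4-nitrophenyl member.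

How often such an estimate holds was counted on some computed cases of the class; for further cases it may hold less often.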